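How high is the barrier when this amide turns about its bond to nitrogen? Look at the drawing before you try to answer.

`C[C@H]([C@H:8]([NH:5]S(c1ccc2oc(n(C)c2c1)=O)(=O)=O)[C:6](=[O:2])[NH:4][c:1]1c(c(C)cc[cH:3]1)C)CC`

The step is a rotation around the carbon-nitrogen bond in an N-aryl amide. The carbonyl carbon C6 carries the oxygen O2 and is bonded to C8 on one side and to N4 on the other. N4 holds the hydrogen H4 and, through C1, an aromatic ring. That ring has a methyl group on the atom beside C1 and a second methyl group on the atom after it, while C3, on the other flank of C1, carries a hydrogen. C8 bears a branched butyl group and the sulfonamide nitrogen N5, and the sulfonyl group on N5 leads to a benzene ring fused to a ring that holds an oxygen, a carbonyl group and a nitrogen with a methyl group.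

What does the drawing leave open? It gives you the atoms and their bonds, and it leaves the motion to you. You need the groups around C6-N4 at three points along the path, and then the energies.

OrbMol v2 (a neural network potential) supplied both energies and geometries.

Which group on N4 faces O2? At the start C1 stands on the side of O2, and at the end H4 does. At the start the dihedral angle O2-C6-N4-C1 is about -10°, at the saddle point -61°, at the end about -175°. The torsion O2-C6-N4-H4 reads 67° at the saddle, against about -165° at the start and about -10° at the end. At the saddle point both groups on N4 lean toward O2, one on each face of the carbonyl plane.

What happens to the bond itself? At the saddle point C6-N4 reads 1.45 Å; it is 1.36 Å at the start and 1.36 Å at the end. C6-O2 passes from 1.22 Å through 1.20 Å at the saddle to 1.22 Å. At the start C6-C8 is 1.53 Å, at the saddle point 1.52 Å, at the end 1.54 Å.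

What does the nitrogen do? The sum of the three bond angles at N4 goes from 357° at the start to about 340° at the saddle and to 359° at the end.

Does the aromatic ring hold still? A turn about N4-C1 comes with the motion. The twist about N4-C1 (zero when flat) is about 35° at the start, about 25° at the saddle point and about 85° at the end.

And where does H4 go relative to N5? At the start the distance H4···N5 is 2.3 Å, at the saddle point 3.6 Å, at the end 4.0 Å.

Now return to the opening question.

Gas-phase electronic energy is meant, measured from the starting minimum.

The molecule crosses a barrier of 16.5 kcal/mol.

The barrier is that of a single initial conformer.

The second minimum sits 3.0 kcal/mol above the first. From there it meets a return barrier of 13.5 kcal/mol.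

OrbMol v2 was built to copy ωB97M-V with def2-TZVPD.

One last word concerns the route you have just followed.

Just one of the two ways over the top was computed.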